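The forecaster's first thought on seeing `C/[CH:10]=[CH:7]\Cl.Fc1cc(F)cc([C:4](=[O:2])[O:9][OH:5])c1>>C[C@@H:10]1[C@H:7](Cl)[O:5]1.Fc1cc(F)cc([C:4]([OH:2])=[O:9])c1` was of the chlorine on C7, which should draw density away from C7 and C10. As drawn, from left to right, this step is an epoxidation of an alkene by a peracid (the Prilezhaev reaction). Partner A is `C/[CH:10]=[CH:7]\Cl`, which bears C7 and C10, and partner B is `[O:2]=[C:4]([O:9][OH:5])c1cc(F)cc(F)c1`, which bears H5, O2, C4, O5 and O9.

The forecaster reasoned that the methyl group on C10 would partly offset that pull. The forecaster argued that the two ring fluorines should make O5 more electrophilic and should lower the barrier somewhat. The forecaster judged that these opposing effects would settle the barrier by their balance. For the geometry, the forecaster reasoned that positive charge on the two carbons would be better borne by C10 with its methyl group. It was therefore expected that the bond from O5 to C7 would be the shorter of the two new carbon-oxygen bonds. The forecaster pictured H5 still sitting mainly on O5 in a close contact with O2. The forecaster concluded that a stretched O5-O9 beside long carbon-oxygen bonds would place the transition state midway along the path.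

Each of these claims needs a number. What has to be known first is whether one saddle point covers all of this bond change. The optimised structure has a single imaginary frequency of 440i cm-1, and the path has a single stage.

Where, then, does O5 stand relative to the two carbons? For scale, the ring of the product carries C10-O5 measuring 1.46 Å at the product end of the path and C7-O5 measuring 1.40 Å. At the saddle point the calculation has C10-O5 measuring 1.97 Å at the transition state and C7-O5 measuring 2.19 Å. The expectation that C7-O5 would be the shorter of the two does not hold. The forecast of 2.02 Å for C7-O5 proved 0.17 Å too short.

The hydrogen comes next. H5 must leave O5 for O2. On the departing side the path offers O5-H5 measuring 0.99 Å at the reactant end of the path and O5-H5 measuring 1.01 Å at the transition state. On the receiving side the saddle point has H5-O2 measuring 1.63 Å. The forecast of 1.55 Å for H5-O2 proved 0.08 Å too short, which counts as a hit.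

The O5-O9 bond must break as well. Its stretch shows in O5-O9 measuring 1.42 Å at the reactant end of the path against O5-O9 measuring 1.85 Å at the transition state.

A sceptic wants a second measure beside the lengths. Bond orders are Wiberg bond orders in the IAO basis and charges are IAO charges, at B3LYP-D3(BJ)/def2-SVP. How far has each bond travelled? O5-O9 has made 49% of its change in bond order at the transition state, and C10-O5 has made 40% of its change in bond order. C7-O5 has made 27% of its change in bond order. For the hydrogen, H5-O2 has made 11% of its change in bond order, and O5-H5 has made 10% of its change in bond order. On average the several forming and breaking bonds stand at 27% of their change in bond order. The blind forecast that the transition state would be central does not hold: the saddle point is early.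

Which atoms carry the motion across the saddle point? C10-O5 makes up 39% of the stretching of the several forming and breaking bonds in the imaginary mode, and O5-O9 makes up 32% of the stretching of the several forming and breaking bonds in the imaginary mode. O5-H5 makes up 0% of the stretching of the several forming and breaking bonds in the imaginary mode.

That leaves the height of the climb, and an energy means little until its terms are fixed. The setting, unless another is named: electronic energy, ωB97M-V/def2-TZVP//B3LYP-D3(BJ)/def2-SVP, the gas phase, with a barrier measured from the separated molecules. Which pair of frontier orbitals lies closer? The gap from the HOMO of partner A to the LUMO of partner B at B3LYP-D3(BJ)/def2-SVP, 4.5 eV, is smaller than the gap from the HOMO of partner B to the LUMO of partner A at B3LYP-D3(BJ)/def2-SVP, 7.6 eV. What does it cost to bring the two partners into their shapes at the saddle point, and what does their contact give back? The 2.2 kcal/mol of electronic energy to distort partner A, the 28.4 kcal/mol of electronic energy to distort partner B and the electronic interaction energy of -18.4 kcal/mol between them add up to the barrier of 12.2 kcal/mol in electronic energy above the separated molecules at B3LYP-D3(BJ)/def2-SVP in the gas phase. Beyond the saddle point lies a -52.1 kcal/mol reaction energy at ωB97M-V/def2-TZVP//B3LYP-D3(BJ)/def2-SVP in the gas phase, in electronic energy, between the separate, relaxed molecules of the two sides.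

How high is the barrier, then, and does the answer depend on the method chosen? With the saddle point and the minima on both sides kept as optimised at B3LYP-D3(BJ)/def2-SVP, the barrier in electronic energy above the separated molecules in the gas phase comes to 12.2 kcal/mol at B3LYP-D3(BJ)/def2-SVP, 14.0 kcal/mol at B3LYP-D3(BJ)/def2-TZVP, 16.0 kcal/mol at PBE0-D3(BJ)/def2-SVP, 24.1 kcal/mol at ωB97X-D/def2-TZVP and 24.0 kcal/mol at ωB97M-V/def2-TZVP. The blind forecast of 16.0 kcal/mol for the barrier in electronic energy above the separated molecules at ωB97M-V/def2-TZVP//B3LYP-D3(BJ)/def2-SVP in the gas phase proved 8.0 kcal/mol too low.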